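Look at what sits on the reacting atoms in the step as drawn: `C[C:6](c1cc(F)cc(F)c1)=[O+:8][BH3-:5]>>C[C@@H:6](c1cc(F)cc(F)c1)[O:8][BH2:5]`. The step drawn here, read from left to right, is a hydride shift from boron to carbon in the Lewis adduct of a borane and a carbonyl compound.

In the reactant on the left, what do you find on C6? You find a methyl group, a phenyl ring with fluorine at both meta positions, and a double bond to O8. The carbonyl compound is a ketone, and its oxygen, O8, is the atom that holds the borane. O8 carries a formal positive charge and B5 a formal negative charge, and B5 bears three hydrogens, H5 among them. Now the right-hand side: what molecule stands there? It is one neutral molecule with no formal charges. O8 links C6 to B5, and B5 bears two hydrogens. Which bonds are new, and which are gone? The H5-C6 bond is new, and the B5-H5 bond is gone. C6-O8 drops to a single bond. What does C6 hold on the product side? You count four different partners: the methyl group, the fluorinated ring, H5 and O8. The drawing marks C6 as a stereocentre with one defined configuration.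

The energies are electronic, in the gas phase; by reaction energy is meant the difference between the reactant and the product, each at its lowest located minimum; the two levels differ in how the energy is computed, not in the structures: the geometries are those of B3LYP-D3(BJ)/def2-SVP. This step's reaction energy is -30.7 kcal/mol at B3LYP-D3(BJ)/def2-SVP and -30.6 kcal/mol at B3LYP-D3(BJ)/def2-TZVP, a shift of +0.1 kcal/mol. In this class, with 253 steps counted, the shift has a median of +1.1 kcal/mol, eight of ten from +0.3 kcal/mol to +1.5 kcal/mol; this step is among those counted and lies under that span. Given a further step of the class, add 1.1 kcal/mol to its reaction energy at B3LYP-D3(BJ)/def2-SVP to estimate the one at B3LYP-D3(BJ)/def2-TZVP; 0.8 kcal/mol is the margin (how far that span reaches from its median); that margin is on the change of level alone. Worked on this step, -30.7 kcal/mol plus 1.1 kcal/mol makes -29.6 kcal/mol, where B3LYP-D3(BJ)/def2-TZVP gives -30.6 kcal/mol; the two values lie 1.0 kcal/mol apart, outside the margin.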